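What actually happens, bond by bond, in `CC(=O)[C:8]#[N+:2][S-:1].C[C:5](c1cccs1)=[O:7]>>CC(=O)[C:8]1=[N:2][S:1][O:7][C@@:5]1(C)c1cccs1`?

Let us start from the drawing. Partner A is `CC(=O)[C:8]#[N+:2][S-:1]`, which bears S1, N2 and C8, and partner B is `C[C:5](=[O:7])c1cccs1`, which bears C5 and O7. C8 carries an acetyl group and a triple bond to N2, the atom with the formal positive charge, and S1, the terminal atom, has the formal negative charge. C5 is a carbonyl carbon with a methyl group and a thiophene ring on it, double-bonded to O7. Two bonds form, C8-C5 and S1-O7. C5-O7 drops to a single bond, and C8-N2 goes from triple to double as drawn. The product holds a new five-membered ring. As drawn, from left to right, this step is a 1,3-dipolar cycloaddition of a nitrile sulfide to a carbonyl group. This way round is one of two ways in which these two partners could add; calculation alone does not settle which way such partners take in an experiment.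

Now the open questions. Does the path run in a single stage or in several? Where between its two ends does the saddle point lie? Which partner gives up charge?

The path has a single stage. The optimised saddle-point structure has 1.95 Å for C8-C5 and 2.38 Å for S1-O7 at the transition state. Compare C8-C5 at 1.55 Å at the product end of the path and S1-O7 at 1.71 Å.

How much of each new bond is there at that point? Charges are IAO charges and bond orders are Wiberg bond orders in the IAO basis, at B3LYP-D3(BJ)/def2-SVP. The structure carries a bond order of 0.46 for C8-C5 at the transition state and a bond order of 0.29 for S1-O7. C8-C5 has made 49% of its change in bond order, and S1-O7 has made 34% of its change in bond order. On average the two forming bonds stand at 42% of their change in bond order. The transition state is central.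

And the charge? Partner A has given up 0.18 e of charge at the transition state, and partner B has taken up 0.18 e of charge at the transition state. On the sulfur end, set S1 with a charge of 0.03 e at the reactant end of the path beside S1 with a charge of 0.32 e at the transition state. On the oxygen end, set O7 with a charge of -0.41 e at the reactant end of the path beside O7 with a charge of -0.48 e at the transition state.

How high is the climb to this saddle point? The level is M06-2X/def2-TZVP//B3LYP-D3(BJ)/def2-SVP in the gas phase, the energies are given in free energy (harmonic, 1 M) and a barrier is counted from the separated molecules, unless something else is named. The calculation gives a 34.6 kcal/mol barrier at M06-2X/def2-TZVP//B3LYP-D3(BJ)/def2-SVP in the gas phase, in free energy (harmonic, 1 M), above the separated molecules.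

Where does the step end? It ends at the ring product, with a reaction energy of -5.5 kcal/mol at M06-2X/def2-TZVP//B3LYP-D3(BJ)/def2-SVP in the gas phase, in free energy (harmonic, 1 M), between the separate, relaxed molecules of the two sides.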